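Let us put the step on the board: `CN(C)[C@H]1C[C@@H:7]2[C:6](=O)[O:5][C@H:9]1[CH:4]=[CH:1]2>>O=[C:6]=[O:5].CN(C)[C@H]1C[CH:7]=[CH:1][CH:4]=[CH:9]1`. We read the left side atom by atom. C7 and C9 are the bridgeheads, and three two-atom bridges join them. One bridge is the ring ester, with the carbonyl carbon C6 on C7 and the ring oxygen O5 on C9. The second is the double bond between C1 and C4, with C1 on C7 and C4 on C9. The third has a methylene on C7 and, on C9, the carbon that carries the dimethylamino group.

On the right, carbon dioxide has left and a six-membered ring remains, a cyclohexadiene with the dimethylamino group still on it. C7-C6 breaks and C9-O5 breaks. O5-C6 rises to a double bond, C7-C1 rises to a double bond, C4-C9 rises to a double bond, and C1-C4 drops to a single bond.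

The step drawn here, read from left to right, is a retro-Diels-Alder loss of carbon dioxide from the bicyclic adduct of a 2-pyrone and an alkene.

How high is the saddle point between the two ends? From which point do we count it? How does the number move when we keep the geometries and change the level? What does a continuum solvent do to it? Where does the step end up?

We fix our count now: barriers are counted from the reactant at its lowest located minimum; unless something else is named they are given in electronic energy, in the gas phase, at ωB97M-V/def2-TZVP//B3LYP-D3(BJ)/def2-SVP. For this saddle point the calculation finds a 39.1 kcal/mol barrier in electronic energy above the reactant at its lowest located minimum at ωB97M-V/def2-TZVP//B3LYP-D3(BJ)/def2-SVP in the gas phase.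

Now the starting point. One molecule stands on the left, so we count from a form of that molecule. One zero is the one just named. The path ends on the reactant side in a minimum of its own, and that is a second zero. From it we read a 39.9 kcal/mol barrier in electronic energy above the minimum at the reactant end of the path at ωB97M-V/def2-TZVP//B3LYP-D3(BJ)/def2-SVP in the gas phase.

Next we turn to the level of theory, with the structures held. Keeping the structures of the saddle point and of the minima on both sides as B3LYP-D3(BJ)/def2-SVP gave them, the barrier in electronic energy above the reactant at its lowest located minimum in the gas phase is 33.5 kcal/mol at B3LYP-D3(BJ)/def2-SVP, 36.2 kcal/mol at PBE0-D3(BJ)/def2-TZVP, 37.0 kcal/mol at ωB97X-D/6-311+G(d,p) and 39.1 kcal/mol at ωB97M-V/def2-TZVP. We can also read the shifts against the level that produced the geometries. Set against B3LYP-D3(BJ)/def2-SVP, PBE0-D3(BJ)/def2-TZVP//B3LYP-D3(BJ)/def2-SVP raises the barrier, counted from the reactant at its lowest located minimum, by 2.7 kcal/mol, both in electronic energy in the gas phase. In the same way, set against B3LYP-D3(BJ)/def2-SVP, ωB97X-D/6-311+G(d,p)//B3LYP-D3(BJ)/def2-SVP raises the barrier, counted from the reactant at its lowest located minimum, by 3.5 kcal/mol, both in electronic energy in the gas phase.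

Lastly come the continuum models, two for each of two solvents. Going from the gas phase to a conductor-like polarizable continuum model of acetonitrile at B3LYP-D3(BJ)/def2-SVP, in electronic energy, lowers the barrier, counted from the reactant at its lowest located minimum, by 1.8 kcal/mol. Beside that model stands a second one for the same solvent: going from the gas phase to the SMD (solvation model based on density) continuum model of acetonitrile at B3LYP-D3(BJ)/def2-SVP, in electronic energy, lowers the barrier, counted from the reactant at its lowest located minimum, by 1.6 kcal/mol. We turn to the other solvent. Going from the gas phase to a conductor-like polarizable continuum model of toluene at B3LYP-D3(BJ)/def2-SVP, in electronic energy, moves the barrier, counted from the reactant at its lowest located minimum, by 1.0 kcal/mol, which counts as about the same. Its second model completes the set: going from the gas phase to the SMD (solvation model based on density) continuum model of toluene at B3LYP-D3(BJ)/def2-SVP, in electronic energy, moves the barrier, counted from the reactant at its lowest located minimum, by 0.8 kcal/mol, which counts as about the same.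

That leaves the products. The step ends with a reaction energy in electronic energy between the minima at the two ends of the path at ωB97M-V/def2-TZVP//B3LYP-D3(BJ)/def2-SVP in the gas phase that comes to -2.8 kcal/mol. The path also carries a reaction energy in electronic energy between the minima at the two ends of the path at B3LYP-D3(BJ)/def2-SVP in the gas phase that comes to -5.2 kcal/mol.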